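`CC[C:5](=[O:4])/[C:3](C(F)F)=[C:7](/C)[O:9][SiH:1](C)C>>CC/[C:5]([O:4][SiH:1](C)C)=[C:3](\C(F)F)[C:7](C)=[O:9]`

`CC[C:5](=[O:4])/[C:3](C=O)=[C:7](/C)[O:9][SiH:1](C)C>>CC/[C:5]([O:4][SiH:1](C)C)=[C:3](\C=O)[C:7](C)=[O:9]`

Each of the two reactions drawn here, read from left to right, is a 1,5-shift of a silyl group between the two oxygens of a silyl enol ether of a 1,3-dicarbonyl compound.

The single change between the two structures is the group on C3: the difluoromethyl member carries a difluoromethyl group there, the formyl member a formyl group. Every other atom of the two reactants is the same. C5 is a ketone carbon, bearing an ethyl group and doubly bonded to O4. C5 is joined to C3, and C3 is doubly bonded to C7, which bears a methyl group and O9. O9 carries the silicon atom Si1, which holds two methyl groups and one hydrogen. In both members O4-Si1 forms and O9-Si1 breaks. In the same step C7-O9 rises to a double bond, O4-C5 drops to a single bond, C5-C3 rises to a double bond and C3-C7 drops to a single bond. The varied group stands on C3, the middle carbon of the chain O4, C5, C3, C7, O9. C3 is bonded directly to neither oxygen nor to Si1, and its bond to the varied group is drawn alike on both sides. Each product is again a silyl enol ether, now with the silyl group on O4, and C7 with O9 and its methyl group makes up an acetyl group on C3, next to the difluoromethyl or formyl group.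

A gap is called only where it is larger than 1.0 kcal/mol; the two barriers have one kind of zero: the reactant at its lowest located minimum; the energies at both levels rest on the geometries optimised at B3LYP-D3(BJ)/def2-SVP; the kind of energy and the medium stay the same throughout: electronic energy, in the gas phase.

The difluoromethyl member's barrier stands at 8.5 kcal/mol and the formyl member's at 5.7 kcal/mol at M06-2X/def2-TZVP: the two lie 2.8 kcal/mol apart, and the formyl member has the lower barrier.

The difluoromethyl member comes to a barrier of 6.2 kcal/mol at ωB97M-V/def2-TZVP, the formyl member to one of 4.9 kcal/mol: the formyl member has the lower one, by 1.3 kcal/mol.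

From M06-2X/def2-TZVP to ωB97M-V/def2-TZVP the difluoromethyl member's barrier moves by -2.3 kcal/mol and the formyl member's by -0.8 kcal/mol: the gap (the formyl member's barrier less the difluoromethyl member's) goes from -2.8 kcal/mol to -1.3 kcal/mol and so moves by 1.5 kcal/mol.

Among 42 counted pairs that 51 reactions of the class form, a single barrier moves by a median of 1.4 kcal/mol, the gap of a pair by a median of 0.2 kcal/mol, signs left aside; eight of ten gaps keep within 0.5 kcal/mol; the order that is called at M06-2X/def2-TZVP, in 22 pairs, stands at ωB97M-V/def2-TZVP in 16, is turned round in none and is too close to call in 6; this pair is one of those counted.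

As for a further pair of this class, take the gap at M06-2X/def2-TZVP as the estimate of the gap at ωB97M-V/def2-TZVP, usually to within 0.5 kcal/mol; the barriers themselves move at least twice as far: 1.4 kcal/mol in the median against 0.2 kcal/mol; none of these numbers says how accurate either level is.

With 1.5 kcal/mol, the move of this pair's gap lies beyond the 0.5 kcal/mol that eight of ten keep; the formyl member has the lower barrier at M06-2X/def2-TZVP and at ωB97M-V/def2-TZVP alike: the order holds.

How often such an estimate holds was counted on some computed cases of the class; for further cases it may hold less often.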